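Which bonds have to be made and broken, atom by atom, in `CC[C:8]#[N+:3][CH2-:2].CC(=O)OC[C:4]#[C:1]C>>CC[C:8]1=[N:3][CH2:2][C:1](C)=[C:4]1COC(C)=O`? The step drawn here, read from left to right, is a 1,3-dipolar cycloaddition of a nitrile ylide to an alkyne. Two bonds form, C8-C4 and C2-C1, and no bond breaks outright. The left-hand molecule is the ylide: C8 carries an ethyl group and a triple bond to N3, N3 carries the formal positive charge and is bonded to C2, and C2 is a methylene carbon with the formal negative charge. The alkyne is unsymmetrical: C1 carries a methyl group, and C4 carries a methylene group whose oxygen belongs to an acetate ester. C8-C4 joins the ethyl-bearing end of the ylide to the ester-bearing end of the alkyne, and C2-C1 joins the methylene end of the ylide to the methyl-bearing alkyne carbon. C4-C1, triple in the alkyne, is a double bond in the product, and the carbon-nitrogen triple bond of the ylide is a double bond there too. The product is a neutral five-membered ring of four carbons and one nitrogen, in which C2 is a ring methylene between N3 and C1.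

One level serves throughout, B3LYP-D3(BJ)/def2-SVP, and the energies are electronic; the structures are the gas-phase ones throughout, and a solvent model is laid on them in single-point calculations; barriers are heights above the separated molecules. In the gas phase this step's barrier is 5.1 kcal/mol; in a conductor-like polarizable continuum model of toluene it is 5.9 kcal/mol; that makes a shift of +0.8 kcal/mol. Across the 305 steps counted in this class, a median shift of +1.0 kcal/mol is found, and a span of +0.6 kcal/mol to +1.4 kcal/mol for eight of ten; this step, itself counted, lies within that span. When a further step of the class is taken up, to get the barrier in the conductor-like model of toluene, add 1.0 kcal/mol to the one in the gas phase; the margin on that is 0.4 kcal/mol (so far does the span reach from its median); what the margin covers is the shift's spread among the counted steps, not a model's error. With this step's own numbers the rule reads 5.1 kcal/mol plus 1.0 kcal/mol, or 6.1 kcal/mol, beside 5.9 kcal/mol computed in the conductor-like model of toluene; the two lie 0.2 kcal/mol apart, inside the margin; the barrier in the gas phase, left as it is, lies 0.8 kcal/mol from the value computed in the conductor-like model of toluene.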